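Question: for the rearrangement `C[C:6](C)([OH:7])[CH2:8][O:4]N>>C[C:6](C)([O:4]N)[CH2:8][OH:7]`, what did a forecast made from the structures alone say about the barrier, the two new bonds and the position of the transition state, and how does each item compare with the calculation?

The forecaster could see the two drawn structures, the list of bonds that change, and the method and medium that were to be used. It could see no length, no bond order, no charge and no energy.

The structures themselves are quickly read. In the reactant `C[C:6](C)([OH:7])[CH2:8][O:4]N`, C6 carries two methyl groups and the hydroxyl oxygen O7, and its neighbour C8 carries the oxygen O4, which bears the amino group. In the product `C[C:6](C)([CH2:8][OH:7])[O:4]N`, the two oxygen atoms have changed places. C6-O4 forms and C8-O7 forms. C6-O7 breaks and C8-O4 breaks. The four reacting atoms make a ring of four at the saddle point.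

The forecaster reasoned that four single bonds would have to change at once in this small ring. It argued that such an exchange should have no support from orbital symmetry. In the forecaster's view no lone pair on either oxygen could push the partner bond out without separating charge. The forecaster thought that the two methyl groups would steady some positive character on C6, and that the amino group would make O4 a better leaving group. It judged that neither help could rescue the exchange, so the barrier was expected to be very high. The forecaster assumed that the two sides would be close in energy, since an alcohol and an aminooxy ether are only traded between a tertiary and a primary carbon. The forecaster concluded that the transition state should be central, with the forming bonds stretched about as much as the breaking ones. It expected the new bond at the tertiary carbon to be somewhat longer than the new bond at the primary carbon, because of the pressure of the two methyl groups.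

The RGD1 data set gives the saddle point and the energies: electronic energies at B3LYP-D3/TZVP in the gas phase, each side as the set optimised it. Ours, on the set's geometries, are the bond orders (Wiberg, IAO basis) and the IAO charges, at B3LYP-D3(BJ)/def2-SVP. The set assigned the saddle point to this reaction with a trained classifier, and it reports no path followed from it at a DFT level.

At the saddle point the four-membered ring shows lengths of 2.13 Å for C6-O4 and 1.89 Å for C8-O7 and 2.03 Å for C6-O7 and 1.97 Å for C8-O4 at the transition state. On the two new bonds: the bond order of C8-O7 at the transition state, 0.44, is larger than that of C6-O4, 0.26. On the two old bonds: the bond order of C6-O7 at the transition state, 0.34, and that of C8-O4, 0.36, are about the same. How far each new bond has come is a share of its own change: C6-O4 has made 26% of its change in bond order at the transition state, and C8-O7 has made 44% of its change in bond order. For the old bonds, C6-O7 has made 67% of its change in bond order, and C8-O4 has made 65% of its change in bond order. Over the whole ring, on average the four forming and breaking bonds stand at 50% of their change in bond order. The charges in the ring are 0.29 e on C6, -0.65 e on O7 and -0.49 e on O4.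

For the height of the saddle point the calculation gives a barrier of 71.9 kcal/mol above the reactant. Between the two sides it gives a reaction energy of 2.2 kcal/mol. For the back reaction it gives a reverse barrier of 69.7 kcal/mol above the product.

Now the verdicts, item by item. On the energy: the blind forecast of 65.0 kcal/mol for the barrier was 6.9 kcal/mol too low. On the bond at the tertiary carbon: the blind forecast of 1.98 Å for C6-O4 at the transition state was 0.15 Å too short, which counts as a hit. On the bond at the primary carbon: the forecast of 1.92 Å for C8-O7 was 0.03 Å too long, which counts as a hit. On the position of the saddle point: the blind forecast that the transition state would be central holds: the transition state is central.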